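`C/[CH:2]=[C:9](/C)[C:7](N)=[CH2:5].[H][H]`

Six atoms form the ring in which the bonds change at the saddle point: Ha, Hb, C2, C9, C7 and C5. The whole step is `C/[CH:2]=[C:9](/C)[C:7](N)=[CH2:5].[H][H]>>C[CH2:2]/[C:9](C)=[C:7](\N)[CH3:5]`. The four carbons belong to `[CH2:5]=[C:7](N)/[C:9](C)=[CH:2]\C`, where C7 carries the amino group and C9 a methyl group, and where C5 is a methylene end. The two hydrogens belong to `[H][H]`. One hydrogen goes to each end of the carbon chain. C2-Hb forms and C5-Ha forms, while Hb-Ha breaks. C5-C7 drops to a single bond, C2-C9 drops to a single bond, and C7-C9 rises to a double bond. The product is `CC/C(C)=C(/C)N`, with its one double bond in the middle of the former chain.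

The saddle point and the minima on both sides were optimised at B3LYP-D3(BJ)/def2-SVP in the gas phase; every other level enters as a single point on those geometries. Two questions are open for this case. How high is the barrier at the geometry's own level? How does the number differ at each of the other levels?

As to conventions, barriers are counted from the separated molecules; unless something else is named they are given in electronic energy, in the gas phase, at B3LYP-D3(BJ)/def2-SVP. For this addition the calculation gives a barrier in electronic energy above the separated molecules at B3LYP-D3(BJ)/def2-SVP in the gas phase that comes to 45.2 kcal/mol. The nearest relative by name is the same level with its dispersion term left out, and there the result is a barrier in electronic energy above the separated molecules at B3LYP/def2-SVP//B3LYP-D3(BJ)/def2-SVP in the gas phase that comes to 49.8 kcal/mol. On the part played by that term, at B3LYP-D3(BJ)/def2-SVP, in electronic energy, the D3(BJ) dispersion term lowers the barrier, counted from the separated molecules, by 4.6 kcal/mol. The remaining level differs in name on both sides of the slash, and its single points yield a barrier in electronic energy above the separated molecules at M06-2X/def2-TZVP//B3LYP-D3(BJ)/def2-SVP in the gas phase that comes to 53.8 kcal/mol. Set against the geometry's own level, going from B3LYP-D3(BJ)/def2-SVP to M06-2X/def2-TZVP//B3LYP-D3(BJ)/def2-SVP, in electronic energy in the gas phase, raises the barrier, counted from the separated molecules, by 8.6 kcal/mol.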